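Which bonds have to be made, and which broken, in `CCC/[C:8]([CH:2]=[CH2:9])=[CH:3]/[CH:4]=[C:5]=O>>CCC[C:8]1=[CH:2][CH2:9][C:5](=O)[CH:4]=[CH:3]1`? The step drawn here, read from left to right, is a six-electron ring closure of a dienylketene to a cyclohexa-2,4-dienone.

Look at the left side and you find one open-chain molecule. At one end stands the ketene: C5 carries the oxygen and has a double bond to C4, and a single bond joins C4 to C3. At the other end stands a vinyl group, with C2 double-bonded to the terminal methylene carbon C9. Between them lies C3-C8, a double bond drawn with C2 and C4 on the same side, and C8 also bears a propyl group.

What do you find on the right? Again one molecule, now a six-membered ring with a ketone at C5 and the propyl group on the ring carbon C8. Which bond is new? C5-C9 forms, a single bond that closes the ring between the ketene carbon and the methylene carbon, and C9 brings its two hydrogens into the ring. Which bonds are gone? No pair of atoms loses its link outright; the other changes are changes of bond order. C5-C4 drops to a single bond. C2-C9 drops to a single bond. C3-C8 drops to a single bond. C4-C3 rises to a double bond. C8-C2 rises to a double bond.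

For both reaction energies the reactant side's energy is taken off the product side's: a difference between the reactant and the product, each at its lowest located minimum; the geometries, the harmonic frequencies and the energies all come from one level, B3LYP-D3(BJ)/def2-SVP in the gas phase; the class is one in which one molecule becomes another. In electronic energy the reaction energy is -26.2 kcal/mol, with zero-point energy -24.5 kcal/mol: this step's correction comes to +1.7 kcal/mol. Zero-point energy is what vibrations hold even at absolute zero; as many molecules leave as entered, and what changes is how stiff the vibrations are. Across all classes, over 14,077 computed steps in which one molecule becomes another (none larger than 26 non-hydrogen atoms), the median of the corrections is 0.0 kcal/mol and four in five fall between -0.9 kcal/mol and +1.8 kcal/mol; for any such step of a class not counted here the electronic reaction energy stands as the estimate; margin 1.8 kcal/mol. In this one class 127 steps are counted: median correction +1.8 kcal/mol, four fifths of them between +1.6 kcal/mol and +2.3 kcal/mol; the step told here stands inside that range. The class's rule gives a further step's reaction energy with zero-point energy as its electronic reaction energy plus 1.8 kcal/mol, give or take 0.5 kcal/mol (how far that range reaches from its median); it is the correction's spread that the margin measures: how accurate the reaction energy is at this level is another matter. On this step the coarser rule adds nothing: -26.2 kcal/mol against -24.5 kcal/mol computed, 1.7 kcal/mol apart, inside the coarser rule's margin of 1.8 kcal/mol. With the class known, -26.2 kcal/mol plus 1.8 kcal/mol comes to -24.4 kcal/mol, which leaves 0.1 kcal/mol to the computed -24.5 kcal/mol, inside the class's margin of 0.5 kcal/mol; the nearer estimate is the class's.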